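Let us start from the board. The ethyl member is drawn as `C=CC[N+:5](=[CH2:7])[O-:9].CC[C:1](C)=[CH2:8]>>C=CC[N:5]1[CH2:7][C@@:1](C)(CC)[CH2:8][O:9]1`. On the left stands `C=CC[N+:5](=[CH2:7])[O-:9]`: N5 carries an allyl group and is bonded to the methylene carbon C7 and to O9, with a formal positive charge on N5 and a formal negative charge on O9. Beside it stands `CC[C:1](C)=[CH2:8]`: C1 bears a methyl group and an ethyl group, and C8 is the terminal methylene of the double bond. Two bonds form, C7-C1 and O9-C8, while C7-N5 and C1-C8 drop to single bonds. The reacting atoms make a ring of five atoms, and the transition state is exo in both members.

The second member changes one group: `[CH2:8]=[C:1](C)C1CC1` has a cyclopropyl ring on C1 where the first has its ethyl group. So the change sits directly on an atom that gains a bond. The methyl group, the nitrone and the allyl group stay as they are.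

What should that change do? The forecaster reasoned that two effects would act at C1. It expected the methyl group, the second group and the incoming C7 to press on one another as C1 becomes quaternary. It expected the tied-back cyclopropyl ring to press less than an ethyl group with its freely rotating methyl. The forecaster argued that the bent bonds of the ring would conjugate with the double bond and would stabilise C1 in the transition state. The ethyl group would offer ordinary alkyl donation alone. The forecaster thought that this conjugation would also stabilise the starting alkene and take back part of the gain. The forecaster concluded that the cyclopropyl member would have the lower barrier, with a definite gap between the two.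

Now the barrier, and what the calculation gives for it. The level is ωB97M-V/def2-TZVP//B3LYP-D3(BJ)/def2-SVP in the gas phase, the energies are given in electronic energy and a barrier is counted from the separated molecules, unless something else is named. The blind forecast that the cyclopropyl member would have the lower barrier holds: the barrier in electronic energy above the separated molecules at ωB97M-V/def2-TZVP//B3LYP-D3(BJ)/def2-SVP in the gas phase for the cyclopropyl member, 16.2 kcal/mol, is lower than that for the ethyl member, 18.0 kcal/mol. On the size of the gap, the blind forecast of 1.2 kcal/mol for the gap by which the cyclopropyl member would lie below the other, both barriers taken in electronic energy above the separated molecules at ωB97M-V/def2-TZVP//B3LYP-D3(BJ)/def2-SVP in the gas phase, came out 0.6 kcal/mol too small, which counts as a hit. Going from the ethyl member to the cyclopropyl member, the barrier in electronic energy above the separated molecules at ωB97M-V/def2-TZVP//B3LYP-D3(BJ)/def2-SVP in the gas phase of the cyclopropyl member lies 1.8 kcal/mol below that of the ethyl member.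

Now the two transition states. Bond orders are Wiberg bond orders in the IAO basis, at B3LYP-D3(BJ)/def2-SVP. The bond that reaches the changed carbon is C7-C1. The other new bond is O9-C8, at the methylene end. How far has each come in the two members? The two members are about the same in the mean share of their change in bond order that the two forming bonds have made, the share of its change in bond order that C7-C1 has made, the share of its change in bond order that O9-C8 has made and the synchronicity, all at the transition state. Within the cyclopropyl member, we can set the two forming bonds against each other. At the transition state of the cyclopropyl member, C7-C1 and O9-C8 are about equally far along. And where does the saddle point sit on the path? The transition state is central in both members.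

The step ends at `C=CC[N:5]1[CH2:7][C@@:1](C)(CC)[CH2:8][O:9]1` and `C=CC[N:5]1[CH2:7][C@:1](C)(C2CC2)[CH2:8][O:9]1`, where C1 is a quaternary centre in a ring with C7, N5, O9 and C8. For these two ends of the path, the reaction energy in electronic energy between the separate, relaxed molecules of the two sides at ωB97M-V/def2-TZVP//B3LYP-D3(BJ)/def2-SVP in the gas phase for the ethyl member, -31.5 kcal/mol, and that for the cyclopropyl member, -31.4 kcal/mol, are about the same.

Back to the two barriers for a last look. The barrier in electronic energy above the separated molecules at B3LYP-D3(BJ)/def2-SVP in the gas phase for the cyclopropyl member, 11.0 kcal/mol, is lower than that for the ethyl member, 12.1 kcal/mol.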